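`C([C@@]1(C)C(=O)NC(=O)N1)C[C@@H]1[C@@H]2[C@]1([CH:8]=[C:6](C(=C(C)C)C2)[O:1][CH2:5][CH:4]=[CH2:7])C`

A first look at the drawing goes to the oxygen O1 on C6 and the carbonyl that C6 gains: `C([C@@]1(C)C(=O)NC(=O)N1)C[C@@H]1[C@@H]2[C@]1([CH:8]=[C:6](C(=C(C)C)C2)[O:1][CH2:5][CH:4]=[CH2:7])C>>C1[C@@H]2[C@H]([C@@]2([C@@H:8]([CH2:7][CH:4]=[CH2:5])[C:6](=[O:1])C1=C(C)C)C)CC[C@]1(C(=O)NC(=O)N1)C`

The change drawn is a Claisen shift of an allyl enol ether.

In the reactant O1 is bonded to C6 and carries the allyl group through C5, with double bonds drawn between C6 and C8 and between C4 and C7. In the product C5-O1 breaks and C7-C8 forms. C6-C8 drops to a single bond and O1-C6 becomes a double bond. C7-C4 falls to a single bond and C4-C5 becomes a double bond, so the allyl group ends up on C8.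

The forecaster reasoned that the new ketone carbonyl would be a large gain. That gain should give a dissociative transition state, with bond breaking running ahead of bond making. The forecaster expected conjugation at C6 to lower the barrier slightly. The forecaster judged that twisting the diene would cost a little conjugation. The forecaster pictured the allyl end C7 approaching a neopentyl-like centre at C8, and it reasoned that this would delay bond formation. The forecaster took the unsubstituted parent in the gas phase as its yardstick. The forecaster argued that the conjugation effects and the penalty at C8 would roughly cancel, and it expected a small net lowering from the parent's barrier. C5-O1 should be clearly stretched at the transition state, and C7-C8 should remain long, slightly longer than in the parent because of the position of C8.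

Next come the calculated values.

Both geometries and energies rest on OrbMol v2, a neural network potential.

The measure is gas-phase electronic energy, from the minimum at the start of the path.

For the height of this step, the calculation shows a barrier that comes to 29.8 kcal/mol. The blind guess of 29.0 kcal/mol for the barrier lay 0.8 kcal/mol too low. A single starting conformer underlies the barrier.

The balance of the whole step is a reaction energy that comes to -19.4 kcal/mol between the minima at either end.

Now to the bonds themselves. Wiberg bond orders were taken from GFN2-xTB.

Among the bonds that shift between single and double, the ring part of the array shows a C6-C8 bond order of 1.39 in the transition structure and an O1-C6 bond order of 1.35. The allyl part shows a C4-C5 bond order of 1.37 and a C7-C4 bond order of 1.53.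

The new carbon-carbon bond is the next question for a chemist reading these structures. The product has a C7-C8 distance of 1.54 Å at the path's end. The transition state shows a C7-C8 bond order of 0.34 at the transition state, with C7-C8 measuring 2.21 Å at the transition state. The forecast of 2.32 Å for C7-C8 came out 0.11 Å too long.

On the oxygen side, the reactant has C5-O1 of length 1.43 Å at the start of the path. The transition state shows a C5-O1 bond order of 0.46 in the transition state, with a C5-O1 distance of 1.88 Å at the saddle point. The guess of 2.00 Å for C5-O1 lay 0.12 Å too long. The potential aims to copy ωB97M-V/def2-TZVPD. To match DFT on similar steps, the energy of the saddle point was lowered by three tenths of a kcal/mol.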